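Look at the two molecules as drawn, class, and start with what sits on each reacting atom. Here is the dipole, `[CH2:3]=[N+:7]=[N-:8]`, and here is its partner, the alkene `CC(C)(C)O/[CH:2]=[CH:1]\C`. What do you see on the dipole? One terminus is C3, a methylene carbon with two hydrogens. The second terminus is N8, a bare terminal nitrogen with the formal negative charge, and N7 stands between them with the formal positive charge. And on the alkene? C2 carries the oxygen of the tert-butoxy group and one hydrogen, C1 carries the methyl group and one hydrogen, and a double bond joins the two.

Which bonds have to change? Each terminus of the dipole must find one alkene carbon, and you can pair them in two ways. Here is one, the tert-butoxy-bearing carbon at carbon path: `[CH2:3]=[N+:7]=[N-:8].CC(C)(C)O/[CH:2]=[CH:1]\C>>CC(C)(C)O[C@H:2]1[CH2:3][N:7]=[N:8][C@H:1]1C`. In it C3-C2 forms and N8-C1 forms. Here is the other, the tert-butoxy-bearing carbon at nitrogen path: `[CH2:3]=[N+:7]=[N-:8].CC(C)(C)O/[CH:2]=[CH:1]\C>>CC(C)(C)O[C@@H:2]1[N:8]=[N:7][CH2:3][C@@H:1]1C`. In it C3-C1 forms and N8-C2 forms. The names tell you which neighbour C2 gets in the new ring: the methylene carbon C3 in one product, the nitrogen N8 in the other. On both paths the reacting atoms form a ring of five atoms at the transition state.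

Which pairing should have the lower barrier? The forecaster reasoned, mistakenly, that the alkene's frontier orbitals would have their largest lobes on C1, which in an enol ether holds for the HOMO but not for the LUMO. It reasoned that the dipole's largest lobes would sit on C3. From those premises, the forecaster argued that both orbital pairings would join C3 to C1 and leave N8 to close onto C2. The forecaster thought that a carbon bearing both an alkoxy group and a nitrogen would gain from lone-pair donation. The forecaster judged, mistakenly, that the other pairing would put the dipole's nucleophilic carbon on a carbon already enriched by the oxygen, which in fact enriches the far carbon, C1, rather than C2. The forecaster expected that the tert-butoxy-bearing carbon at nitrogen path would have the lower barrier.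

Here the level is ωB97M-V/def2-TZVP//B3LYP-D3(BJ)/def2-SVP in the gas phase, energies are told in electronic energy and a barrier is measured from the separated molecules, save where something else is named. On the barriers, the blind forecast that the tert-butoxy-bearing carbon at nitrogen path would have the lower barrier does not hold: the barrier in electronic energy above the separated molecules at ωB97M-V/def2-TZVP//B3LYP-D3(BJ)/def2-SVP in the gas phase on the tert-butoxy-bearing carbon at nitrogen path, 20.4 kcal/mol, and that on the tert-butoxy-bearing carbon at carbon path, 21.1 kcal/mol, are about the same.

Now walk along each path to its saddle point, and take the two in turn. Charges are IAO charges and bond orders are Wiberg bond orders in the IAO basis, at B3LYP-D3(BJ)/def2-SVP. Begin with the path that joins C3 to C2 and N8 to C1. How long are the two new bonds there? The optimised structure has lengths of 2.24 Å for C3-C2 and 2.27 Å for N8-C1 at the transition state of the tert-butoxy-bearing carbon at carbon path, and C3-C2 and N8-C1 are about equally far along at the transition state of the tert-butoxy-bearing carbon at carbon path. Now cross to the path that joins C3 to C1 and N8 to C2. Its saddle point comes with lengths of 2.20 Å for C3-C1 and 2.38 Å for N8-C2 at the transition state of the tert-butoxy-bearing carbon at nitrogen path. How far from the reactants do these structures stand? The transition state is early in both paths.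

What about the charges? Keep to one atom at a time, and set the two paths beside each other. On the methylene carbon, the calculation has a charge of -0.30 e on C3 at the transition state of the tert-butoxy-bearing carbon at carbon path, beside a charge of -0.28 e on C3 at the transition state of the tert-butoxy-bearing carbon at nitrogen path. The oxygen-bearing carbon shows a charge of 0.05 e on C2 at the transition state of the tert-butoxy-bearing carbon at carbon path, beside a charge of 0.02 e on C2 at the transition state of the tert-butoxy-bearing carbon at nitrogen path. The methyl-bearing carbon shows a charge of -0.18 e on C1 at the transition state of the tert-butoxy-bearing carbon at carbon path, beside a charge of -0.17 e on C1 at the transition state of the tert-butoxy-bearing carbon at nitrogen path. At the terminal nitrogen, the charge on N8 at the transition state of the tert-butoxy-bearing carbon at carbon path, -0.11 e, is more positive than that at the transition state of the tert-butoxy-bearing carbon at nitrogen path, -0.15 e.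

What do the two barriers come to? Set side by side, the barrier in electronic energy above the separated molecules at ωB97M-V/def2-TZVP//B3LYP-D3(BJ)/def2-SVP in the gas phase of the tert-butoxy-bearing carbon at carbon path and that of the tert-butoxy-bearing carbon at nitrogen path lie 0.7 kcal/mol apart, which counts as about the same. The tert-butoxy-bearing carbon at nitrogen path and the tert-butoxy-bearing carbon at carbon path lie too close to name a winner.

And the products? The reaction energy in electronic energy between the separate, relaxed molecules of the two sides at ωB97M-V/def2-TZVP//B3LYP-D3(BJ)/def2-SVP in the gas phase on the tert-butoxy-bearing carbon at nitrogen path, -38.1 kcal/mol, is lower than that on the tert-butoxy-bearing carbon at carbon path, -37.0 kcal/mol.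

For the geometry's own level, the barrier in electronic energy above the separated molecules at B3LYP-D3(BJ)/def2-SVP in the gas phase on the tert-butoxy-bearing carbon at carbon path, 17.5 kcal/mol, is higher than that on the tert-butoxy-bearing carbon at nitrogen path, 16.2 kcal/mol.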